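Across `CC(C)C(=O)[CH:4]=[CH2:8].C[C:5](=[O:10])[O:1][OH:7]>>CC(C)C(=O)[C@@H:4]1[CH2:8][O:7]1.C[C:5]([OH:10])=[O:1]`, three bonds have to be made, C8-O7, C4-O7 and H7-O10, and two have to be broken, O7-H7 and O7-O1. The step drawn here, read from left to right, is an epoxidation of an alkene by a peracid (the Prilezhaev reaction). The alkene is isopropyl vinyl ketone, `CC(C)C(=O)[CH:4]=[CH2:8]`. Its double bond joins C4 and C8. C4 bears one hydrogen and the carbonyl group of the ketone, and the carbonyl carbon in turn bears the isopropyl group. C8 is the terminal methylene carbon of the alkene and bears two hydrogens. The peracid is peracetic acid, `C[C:5](=[O:10])[O:1][OH:7]`. C5 carries the methyl group, the doubly bonded O10 and the singly bonded O1; O1 is joined to O7, and O7 carries H7. Two oxygens of this molecule are therefore linked in a chain that ends in H7. O7 is the atom that passes to the alkene: the O7-O1 bond breaks, and O7 forms new bonds to C4 and to C8. C8-C4 drops to a single bond. H7 passes from O7 to O10 in the same step, so the O7-H7 bond is lost and the new H7-O10 bond takes its place. At C5, O1-C5 rises to a double bond and C5-O10 drops to a single bond. New in `CC(C)C(=O)[C@@H:4]1[CH2:8][O:7]1` is a three-membered ring of C4, C8 and O7; C4 now bears the ring oxygen beside its hydrogen and the ketone carbonyl group, and the configuration at C4 is drawn as a defined one. The second product is acetic acid, `C[C:5](=[O:1])[OH:10]`, with O1 as its carbonyl oxygen and the former H7 on O10. Electronic energies in the gas phase, barriers from the separated molecules; both levels on geometries from B3LYP-D3(BJ)/def2-SVP. 13.4 kcal/mol at B3LYP-D3(BJ)/def2-SVP, 26.4 kcal/mol at ωB97M-V/def2-TZVP: this step's barrier moves by +13.0 kcal/mol between the two. The class's own record, 149 steps computed alike: a median move of +12.4 kcal/mol, eight of ten from +10.9 kcal/mol to +13.4 kcal/mol: this step lies inside that span. The barrier at B3LYP-D3(BJ)/def2-SVP with the class's median added came within 1.5 kcal/mol of the barrier at ωB97M-V/def2-TZVP in eight of ten or more of these steps: allow for as much on a next step of the class. On this step itself 13.4 kcal/mol with the median added gives 25.8 kcal/mol, 0.6 kcal/mol from the 26.4 kcal/mol at ωB97M-V/def2-TZVP: within that allowance.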